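`C[CH2:4][c:2]1[n:5][o:9][c:3](=O)[o:8]1`

An ethyl group sits on ring carbon C2 through its methylene carbon C4, and C2 stands between N5 and O8 in `C[CH2:4][c:2]1[n:5][o:9][c:3](=O)[o:8]1>>C[CH2:4][N:5]=[C:2]=[O:8].O=[C:3]=[O:9]`. As drawn, from left to right, this step is a loss of carbon dioxide from a dioxazolone to an isocyanate (the Lossen type). The reactant `C[CH2:4][c:2]1[n:5][o:9][c:3](=O)[o:8]1` is a five-membered ring of C2, N5, O9, C3 and O8. C3 lies between O9 and O8 and bears an exocyclic carbonyl oxygen. In the reactant, C4 and N5 are separated by C2. The product side holds two separate molecules. Ethyl isocyanate `C[CH2:4][N:5]=[C:2]=[O:8]` has C4 on N5, and N5 is joined to C2, which carries O8 as its terminal oxygen. Carbon dioxide `O=[C:3]=[O:9]` consists of C3 with O9 and the carbonyl oxygen of the ring. C4-N5 is the new bond. The bonds C4-C2, N5-O9 and C3-O8 break. C2-O8 rises to a double bond, and O9-C3 rises to a double bond. The geometries come from B3LYP-D3(BJ)/def2-SVP and stay the same at both levels; the comparison is of electronic energies in the gas phase; a reaction energy is the difference between the separate, relaxed molecules of the two sides. For this step the calculation gives a reaction energy of -39.2 kcal/mol at B3LYP-D3(BJ)/def2-SVP and of -43.1 kcal/mol at B3LYP-D3(BJ)/def2-TZVP; that is a shift of -3.9 kcal/mol. Within the class, over 256 counted steps, the shift has a median of -3.9 kcal/mol, eight of ten from -4.5 kcal/mol to -3.5 kcal/mol; among those counted, this step lies inside that span. On a further step of the class, take 3.9 kcal/mol off the value at B3LYP-D3(BJ)/def2-SVP, and the result estimates that step's reaction energy at B3LYP-D3(BJ)/def2-TZVP, usually to within 0.6 kcal/mol, that span's farthest reach from its median; the margin tells how well the one level can stand in for the other in this class, not how accurate either is. Worked on this step, -39.2 kcal/mol less 3.9 kcal/mol makes -43.1 kcal/mol: the value at B3LYP-D3(BJ)/def2-TZVP, to the tenth.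

How often such an estimate holds was counted on some computed cases of the class; for further cases it may hold less often.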